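I start with the drawing, and here is the step: `CO[C:6]([C:1](=[OH+])[C:7](Cl)=[CH2:2])=[CH2:4]>>CO[C:6]1=[C:1](O)[C+:7](Cl)[CH2:2][CH2:4]1`. C1 carries the protonated carbonyl oxygen. On one side of it sits C6, which bears a methoxy group and ends in a methylene carbon, C4. On the other side sits C7, which bears a chlorine and ends in a methylene carbon, C2. The positive charge is drawn on the oxygen at the left and on C7 at the right.

As drawn, from left to right, this step is a Nazarov cyclisation.

So what has to change? C2-C4 forms, joining the two methylene ends. The product holds a five-membered ring. C2-C7 drops to a single bond, and so do C6-C4 and the bond from C1 to its oxygen, while C1-C6 rises to a double bond. That gives me my list of questions. How close are the ends at the saddle point? How far have the drawn double bonds gone? Does charge move onto the ends on the way there? How high is the climb, and where does the step finish?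

I need definitions for the next part. Charges are IAO charges and bond orders are Wiberg bond orders in the IAO basis, at B3LYP-D3(BJ)/def2-SVP.

I take the charges on the two ends now. The calculation puts a charge of -0.17 e on C2 at the reactant end of the path and a charge of -0.21 e on C4. At the saddle point I read a charge of -0.17 e on C2 at the transition state and a charge of -0.21 e on C4.

Next comes the new bond. The optimised saddle point has a C2-C4 distance of 2.41 Å and a C2-C4 bond order of 0.33. The finished bond has a C2-C4 distance of 1.54 Å at the product end of the path. C2-C4 has covered 28% of the way to its product bond order at the transition state.

What about the drawn double bonds? Here I find a C2-C7 bond order of 1.46 and a C6-C4 bond order of 1.41. C7-C1 is drawn single on both sides, and it shows a C7-C1 bond order of 1.30.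

I can place the point on the path now. The saddle point is early. Along the path the bonds change in one stage.

Now for the height. What follows is electronic energy at ωB97M-V/def2-TZVP on geometries from B3LYP-D3(BJ)/def2-SVP in the gas phase wherever nothing else is named, with each barrier counted from the reactant at its lowest located minimum. For this ring closure, the calculation finds a barrier in electronic energy above the reactant at its lowest located minimum at ωB97M-V/def2-TZVP//B3LYP-D3(BJ)/def2-SVP in the gas phase that comes to 14.9 kcal/mol.

Does a surrounding medium touch that climb? I check two cases. Going from the gas phase to the SMD (solvation model based on density) continuum model of toluene at B3LYP-D3(BJ)/def2-SVP, in electronic energy, lowers the barrier, counted from the reactant at its lowest located minimum, by 2.1 kcal/mol. Going from the gas phase to the SMD (solvation model based on density) continuum model of acetonitrile at B3LYP-D3(BJ)/def2-SVP, in electronic energy, lowers the barrier, counted from the reactant at its lowest located minimum, by 4.2 kcal/mol.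

Last question: where does the step finish? It ends with a reaction energy of -33.9 kcal/mol in electronic energy between the separate, relaxed molecules of the two sides at ωB97M-V/def2-TZVP//B3LYP-D3(BJ)/def2-SVP in the gas phase.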